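How high is the barrier of the step `O=C(c1cccc([C:4]#[N+:3][S-:2])c1)C(F)(F)F.[CH:9]#[CH:8]>>O=C(c1cccc(-[c:4]2[n:3][s:2][cH:8][cH:9]2)c1)C(F)(F)F`, and how far does that barrier vary across the settings calculated?

C4-C9 and S2-C8 have to be made, and no bond has to be broken outright. C4-N3 and C9-C8 stay in place, drawn as triple bonds among the reactants and as ring bonds in the product.

Take the larger reactant next. A benzene ring carries two groups in a meta relationship: a trifluoroacetyl group and a chain of three atoms. In that chain C4 is attached to the benzene ring and triple-bonded to N3, and N3 is joined to S2. N3 carries a formal plus charge and S2 a formal minus charge. This reactant is a nitrile sulfide, with C4 and S2 as the two ends of its chain.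

The other reactant is acetylene: C8 and C9 joined by a triple bond, each with one hydrogen. Each of its carbons is paired with one end of the chain, and the product drawing says which pairing applies. There C4 has N3, C9 and the benzene ring as neighbours, while S2 has N3 and C8.

Three atoms from the chain and two from the alkyne close the ring, which makes this step a cycloaddition. The nitrogen-sulfur link of the chain stays and becomes a side of that ring. The product has a five-membered ring of one sulfur, one nitrogen and three carbons, an isothiazole. The trifluoroacetyl group carries no labelled atom and is drawn unchanged on both sides. Both new bonds form in the same step, and that step has one saddle point.

Each number in a solvent rests on single points at the gas-phase geometries, in electronic energy at B3LYP-D3(BJ)/def2-SVP, and is set against the gas phase; the barrier is counted from the complex of the two partners; up to 0.5 kcal/mol counts as about the same.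

The calculation gives a barrier of 13.1 kcal/mol in the gas phase.

In acetonitrile the conductor-like model raises the barrier by 0.3 kcal/mol and SMD raises it by 0.1 kcal/mol: both count as about the same as in the gas phase.

In toluene the conductor-like model raises the barrier by 0.1 kcal/mol and SMD raises it by 0.3 kcal/mol: both count as about the same as in the gas phase.

Acetonitrile and toluene leave the barrier about where the other does, 0.2 kcal/mol apart, both in the conductor-like model.

By charge is meant the IAO charge.

The labelled atoms are S2, N3 and C4 of the chain and C8 and C9 of the alkyne; at them C4-C9 and S2-C8 form, while C4-N3 and C9-C8 go from triple bonds as drawn to bonds of the new ring.

The labelled atoms bear about as much charge, whatever its sign, at the transition state as at the reactant end of the path.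

In every 100 steps computed alike whose labelled atoms bear about as much charge, signs aside, at the transition state, acetonitrile in the conductor-like model lowers the barrier in 46, raises it in 18 and leaves it about the same in 36: this step belongs to the 36 with about the same barrier; in SMD acetonitrile leaves this step's barrier about the same.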